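`O=[C:9]=[CH:6]Cl.FC(F)(F)[CH:1]=[O:5]`

Bonds to make and break here: C6-C1 forms and C9-O5 forms, while C6-C9 drops to a single bond and C1-O5 drops to a single bond. Every other bond in the drawings stays as it is.

The partners, then. Chloroketene, `O=[C:9]=[CH:6]Cl`, brings C9 and C6. C9 is the middle carbon of the cumulated chain, double-bonded to an unlabelled oxygen on one side and to C6 on the other. C6 is the end carbon and carries one hydrogen and one chlorine atom, so the chlorine sits directly on a reacting atom.

Trifluoroacetaldehyde, `FC(F)(F)[CH:1]=[O:5]`, brings C1 and O5. C1 is the carbonyl carbon, and it carries one hydrogen and the trifluoromethyl group. O5 is the carbonyl oxygen and has no other substituent. The three fluorine atoms are one carbon removed from C1.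

Nothing is lost: every atom of both molecules ends up in `O=[C:9]1[C@H:6](Cl)[C@@H:1](C(F)(F)F)[O:5]1`.

The product `O=[C:9]1[O:5][C@H:1](C(F)(F)F)[C@H:6]1Cl` is a four-membered lactone ring. Going round it from the carbonyl carbon, the ring atoms are C9, C6, C1 and O5, and O5 closes back onto C9. C9 keeps its unlabelled oxygen as the lactone carbonyl and is now singly bonded to both O5 and C6. C6 keeps its hydrogen and chlorine, and its other two bonds go to C9 and C1. C1 keeps its hydrogen and the trifluoromethyl group, and its other two bonds go to C6 and O5. O5 is now the ring oxygen, linking C1 and C9. The chlorine and the trifluoromethyl group therefore end up on neighbouring ring carbons, and the product as drawn has a defined configuration at both C6 and C1.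

A card of this reaction's class is counted over 31 reactions that we have computed ourselves, each with a path that joins its two ends; each is, as drawn, a [2+2] cycloaddition of a ketene with a carbonyl compound to a beta-lactone; all of them pair a monosubstituted ketene with an aliphatic aldehyde, come from parent structures in which the group on the ketene's end carbon and the group on the aldehyde's carbonyl carbon are varied, and have 9 to 12 non-hydrogen atoms in all. Energies are electronic energies at ωB97M-V/def2-TZVP//B3LYP-D3(BJ)/def2-SVP in the gas phase; a barrier counts from the separated molecules. The card's median barrier is 17.9 kcal/mol, and eight of ten of its barriers lie between 11.7 kcal/mol and 23.1 kcal/mol. As an estimate for a member left out, the median of the others has a mean absolute error of 3.3 kcal/mol; for 48% of the members it lies within two kcal/mol. This reaction's own estimate, made without it, is 17.9 kcal/mol. Its calculated barrier is 16.1 kcal/mol. That lies inside the span of the card's middle eight tenths. The estimate is 1.8 kcal/mol too high; this miss is smaller than the card's mean error, 3.3 kcal/mol. At the saddle point, for C6-C1 eight of ten of the card's reactions have 2.10 Å to 2.45 Å, the card estimates 2.33 Å, and the calculation gives 2.16 Å; for C9-O5 eight of ten of the card's reactions have 1.68 Å to 2.10 Å, the card estimates 1.81 Å, and the calculation gives 2.00 Å. As judged by how far its bonds have changed, the saddle point is early.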